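The ring of atoms in which the bonds change, as drawn: `[CH:7]#[N+:6][NH-:1].C1COC([C:4]#[N:5])O1>>C1COC([c:4]2[nH:1][n:6][cH:7][n:5]2)O1`. As drawn, from left to right, this step is a 1,3-dipolar cycloaddition of a nitrile imine to a cyano group. Five atoms make up that ring: N1, N6 and C7 from one molecule, C4 and N5 from the other. Left side, molecule one: `[CH:7]#[N+:6][NH-:1]`, the nitrile imine in its barest form, a three-atom chain with C7 and N1 at its ends, a formal plus on N6 and a formal minus on N1. C7 and N1 carry one hydrogen each; N6 carries none. Left side, molecule two: `[N:5]#[C:4]C1OCCO1`, a five-membered dioxolane ring with a cyano group on the carbon between its two oxygens. Note for later: C4 is the cyano carbon, N5 the cyano nitrogen, and N5 has nothing on it beyond C4. Right side, one molecule: `[cH:7]1[n:6][nH:1][c:4](C2OCCO2)[n:5]1`, a triazole with the dioxolane ring on C4 and the hydrogen of N1 still in place as the ring's N-H bond. Two bonds form. C7-N5 joins one end of the chain to the cyano nitrogen, and N1-C4 joins the other end to the cyano carbon. No bond breaks in the drawing. C7-N6 and N5-C4 are drawn triple on the left and stand as ring bonds of the triazole on the right. The product side has no formal charges. The level is B3LYP-D3(BJ)/def2-SVP in the gas phase, for geometries and harmonic frequencies too; the class is one in which two molecules become one; both reaction energies are taken between the separate, relaxed molecules of the two sides, the reactant side's energy being taken off the product side's. In electronic energy the reaction energy is -85.9 kcal/mol, with zero-point energy -79.3 kcal/mol: this step's correction comes to +6.6 kcal/mol. Every vibration keeps some energy even at absolute zero, its zero-point energy; where two molecules join, part of their translation and rotation turns into new vibrations, which add to the product side's zero-point energy. Across all classes, over 22,029 computed steps in which two molecules become one (none larger than 28 non-hydrogen atoms), the correction has a median of +4.5 kcal/mol, and four in five lie between +3.4 kcal/mol and +5.6 kcal/mol; for a step whose class is not counted, that gives: electronic reaction energy plus 4.5 kcal/mol, margin 1.1 kcal/mol. That margin comes from the classes counted, most of them cycloadditions, and holds less often outside them. Within the class, over 63 counted steps, the correction has its median at +5.4 kcal/mol; +5.0 kcal/mol to +6.5 kcal/mol holds four of five; the step told here stands over that range. For a further step of the class: add 5.4 kcal/mol to its electronic reaction energy to obtain the one with zero-point energy; margin 1.1 kcal/mol, that range's farthest reach from its median; such a margin covers the correction alone and says nothing of how accurate either reaction energy is. On this step, by the count of molecules alone, -85.9 kcal/mol plus 4.5 kcal/mol gives -81.4 kcal/mol, 2.1 kcal/mol from the computed -79.3 kcal/mol: outside the count's margin of 1.1 kcal/mol. The class's rule, worked likewise: -85.9 kcal/mol plus 5.4 kcal/mol gives -80.5 kcal/mol, 1.2 kcal/mol from the computed -79.3 kcal/mol, outside the class's margin of 1.1 kcal/mol; on this step the class's rule is the closer of the two.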